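Two diazo compounds are compared, `CC(=O)[CH:5]=[N+:3]=[N-:7]` and `CC[CH:5]=[N+:3]=[N-:7]`. The acetyl member carries its acetyl group on C5 and the ethyl member has an ethyl group in that position. In both, C5 also bears one hydrogen and is joined by a double bond to N3, and N3 is joined in turn to the terminal N7; N3 has a formal positive charge and N7 a formal negative one. Both react with the same partner, `C1COC([C:9]#[CH:1])O1`, whose triple bond joins C1, bearing a hydrogen, to C9, bearing a ring of five atoms with two oxygens. As drawn, the acetyl member reacts by `CC(=O)[CH:5]=[N+:3]=[N-:7].C1COC([C:9]#[CH:1])O1>>CC(=O)[C@@H:5]1[N:3]=[N:7][C:9](C2OCCO2)=[CH:1]1` and the ethyl member by `CC[CH:5]=[N+:3]=[N-:7].C1COC([C:9]#[CH:1])O1>>CC[C@H:5]1[N:3]=[N:7][C:9](C2OCCO2)=[CH:1]1`. Two bonds form, C5-C1 and N7-C9, and a ring of five atoms closes through C5, N3, N7, C9 and C1. C5-N3 drops to a single bond, and C1-C9 drops from a triple to a double bond. The group that differs thus stands directly on an atom that gains a bond, while the other new bond, N7-C9, lies at the opposite end of the chain C5, N3, N7. Several questions open up: how high is the barrier in each member, how far has each new bond come at the transition state, where does charge sit on the reacting atoms, and where does each step end?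

For the energies, unless something else is named, barriers are counted from the complex of the two partners and given in electronic energy, in the gas phase, at ωB97M-V/def2-TZVP//B3LYP-D3(BJ)/def2-SVP. With the group on C5 exchanged, the calculation finds that from the acetyl member to the ethyl member the barrier in electronic energy above the complex of the two partners at ωB97M-V/def2-TZVP//B3LYP-D3(BJ)/def2-SVP in the gas phase goes down by 5.5 kcal/mol, from 21.8 kcal/mol to 16.3 kcal/mol.

Now the transition states. In both members the reacting atoms form a ring of five atoms there, and the acetyl member is s-trans: the oxygen of its non-reacting carbonyl group lies on the side of its bond to C5 away from the double bond C5-N3. For what comes next, the bond orders are of Wiberg's kind, in the IAO basis and the charges are IAO charges, at B3LYP-D3(BJ)/def2-SVP. As for the position along the path, the transition state is early in both members. The new bond made by C5 itself is C5-C1. How far has it come, and what charge do its neighbours in the triple bond carry? The two members are about the same in the share of its change in bond order that C5-C1 has made, the charge on C1 and the charge on C9, all at the transition state. What charge sits on the atom that bears the varied group? The charge on C5 at the transition state of the acetyl member, -0.16 e, is more negative than that at the transition state of the ethyl member, -0.13 e.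

At the opposite end of the chain, N7 bonds to C9. How far has N7-C9 come? N7-C9 has covered 25% of the way to its product bond order at the transition state of the acetyl member, and N7-C9 has covered 20% of the way to its product bond order at the transition state of the ethyl member. What charge does N7 carry at this point? The charge on N7 at the transition state of the ethyl member, -0.10 e, is more negative than that at the transition state of the acetyl member, -0.07 e.

Each path ends at the ring product drawn above. The reaction energy in electronic energy between the minima at the two ends of the path at ωB97M-V/def2-TZVP//B3LYP-D3(BJ)/def2-SVP in the gas phase for the ethyl member, -57.4 kcal/mol, is lower than that for the acetyl member, -46.2 kcal/mol.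

The method that produced the geometries gives barriers of its own. With it, the acetyl member has a barrier of 20.3 kcal/mol in electronic energy above the complex of the two partners at B3LYP-D3(BJ)/def2-SVP in the gas phase for the acetyl member. The ethyl member has a barrier of 15.2 kcal/mol in electronic energy above the complex of the two partners at B3LYP-D3(BJ)/def2-SVP in the gas phase for the ethyl member.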